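I start with the ring of atoms in which the bonds change, and I need the drawing for it: `C/[CH:5]=[CH:2]/[CH:1]=[CH:9]/Cl.Fc1cccc(C[CH:8]=[O:7])c1>>C[C@@H:5]1[CH:2]=[CH:1][C@H:9](Cl)[C@@H:8](Cc2cccc(F)c2)[O:7]1`. At the saddle point that ring has six atoms: C5, C2, C1, C9, C8 and O7. I walk around it. C5 and C2 share a double bond in the chain, and so do C1 and C9. C5 carries the methyl group. C9 carries the chlorine. C8 and O7 share a double bond, and C8 carries a methylene link to the fluorinated benzene ring.

Now the changes. C9-C8 forms. C5-O7 forms. C9-C1 drops to a single bond. C2-C5 drops to a single bond. C8-O7 drops to a single bond. C1-C2 rises to a double bond. The transition state is exo.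

The step drawn here, read from left to right, is a hetero-Diels-Alder reaction of a diene with a heterodienophile.

I pin down the structures now. The saddle point and the minima on both sides were optimised at B3LYP-D3(BJ)/def2-SVP. The other levels are single points on those structures: ωB97X-D/def2-SVP and ωB97X-D/def2-TZVP. That leaves me three questions. What happens to the barrier when I change the functional? What happens when I change the basis set as well? How high is the barrier at each level?

Energies are given in electronic energy at B3LYP-D3(BJ)/def2-SVP in the gas phase and a barrier is counted from the separated molecules, unless something else is named.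

I take the levels in the order of their names. I change the functional and keep the basis set. From B3LYP-D3(BJ)/def2-SVP to ωB97X-D/def2-SVP//B3LYP-D3(BJ)/def2-SVP the barrier, counted from the separated molecules, rises by 4.0 kcal/mol; both barriers are in electronic energy in the gas phase. Now I change the basis set too. From B3LYP-D3(BJ)/def2-SVP to ωB97X-D/def2-TZVP//B3LYP-D3(BJ)/def2-SVP the barrier, counted from the separated molecules, rises by 9.1 kcal/mol; both barriers are in electronic energy in the gas phase.

I have both shifts. I turn to the barriers themselves, in the same order. The barrier in electronic energy above the separated molecules in the gas phase, always with the saddle point and the minima on both sides as optimised at B3LYP-D3(BJ)/def2-SVP, comes to 13.6 kcal/mol at B3LYP-D3(BJ)/def2-SVP, 17.6 kcal/mol at ωB97X-D/def2-SVP and 22.7 kcal/mol at ωB97X-D/def2-TZVP.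

The other side of the step remains. I ask where the product lies against the separated reactants, level by level. I begin with a reaction energy of -29.9 kcal/mol between the separate, relaxed molecules of the two sides, in electronic energy at B3LYP-D3(BJ)/def2-SVP in the gas phase. Next comes a reaction energy of -34.8 kcal/mol between the separate, relaxed molecules of the two sides, in electronic energy at ωB97X-D/def2-SVP//B3LYP-D3(BJ)/def2-SVP in the gas phase. Then I reach a reaction energy of -27.3 kcal/mol between the separate, relaxed molecules of the two sides, in electronic energy at ωB97X-D/def2-TZVP//B3LYP-D3(BJ)/def2-SVP in the gas phase.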